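A: How well can the median barrier of a class stand in for the barrier of a single member? I want to try it on `CCC(C)(C)NNC`, which splits into `C/N=[NH+]/[C-](C)C` and `CC`.

B: Start from the drawing. Which atoms are involved?

A: With labels the reactant is `C[NH:8][NH:6][C:7](C)(C)[CH2:9]C`. N8 carries H8 and is bonded to N6. N6 is bonded to C7. C7 holds C9, the methylene end of the ethyl group. In the products the former H8 sits on C9.

B: Then the bond list reads off directly.

A: C9-H8 forms. C7-C9 breaks. N8-H8 breaks. The ethyl group leaves with H8 as `CC`, and the fragment that remains is drawn with a positive formal charge on N6 and a negative one on C7.

B: By what are the reactions you compare with counted as one class?

A: I can say that exactly.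

The class is defined by the bonds that form, break and change their bond order (C9-H8 forms, C7-C9 and N8-H8 break, and C7-N6 changes its bond order), by one reactant molecule and by the RGD1 data set, computed anew at B3LYP-D3(BJ)/def2-SVP; nothing else is shared by rule. In our drawing N6-N8 goes from a single to a double bond, while C7-N6, drawn single on both sides, is double in another resonance form of the product. The numbers of the class are counted over 30 of the reactions of this class from the RGD1 data set that we have computed anew, each with a path of our own that joins its two ends.

B: Before you quote a barrier, fix the convention.

A: For what comes now, the level is ωB97M-V/def2-TZVP//B3LYP-D3(BJ)/def2-SVP in the gas phase and the energies are given in electronic energy, unless something else is named; a barrier is counted from the minimum at the reactant end of the path.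

B: How close does such a card come when it is tested on its own set?

A: That test yields a mean absolute error of 8.5 kcal/mol for the card's own estimate of the barrier in electronic energy (the median of the other members), each member left out in turn.

B: And where does the anchor itself lie?

A: The card has a median barrier of the class of 74.1 kcal/mol in electronic energy above the minimum at the reactant end of the path. Toward the bottom of the spread stands a 10th-percentile barrier of the class of 63.9 kcal/mol. For the energy between the two ends it has a median reaction energy of the class of 33.6 kcal/mol in electronic energy.

B: Now the number for our hydrazine, with the reaction itself kept out of the count.

A: Here the class card's estimate of 74.3 kcal/mol for the barrier in electronic energy above the minimum at the reactant end of the path at ωB97M-V/def2-TZVP//B3LYP-D3(BJ)/def2-SVP in the gas phase, made without this reaction, came out 3.0 kcal/mol too high.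

B: What is the calculated barrier, then?

A: The path of this reaction has a barrier of 71.3 kcal/mol in electronic energy above the minimum at the reactant end of the path at ωB97M-V/def2-TZVP//B3LYP-D3(BJ)/def2-SVP in the gas phase. Its two end points are separated by a reaction energy of 31.4 kcal/mol in electronic energy between the minima at the two ends of the path at ωB97M-V/def2-TZVP//B3LYP-D3(BJ)/def2-SVP in the gas phase.

B: On to geometry. What lengths does the card hold for the three bonds?

A: It has a 10th-percentile C9-H8 length of 1.32 Å at the transition states of the class, a 90th-percentile C7-C9 length of 2.56 Å and a median N8-H8 length of 1.27 Å.

B: And its estimates for this saddle point, bond by bond?

A: For the new bond to hydrogen, the class card's estimate of 1.44 Å for C9-H8 at the transition state, made without this reaction, came out 0.07 Å too short. For the carbon-carbon bond, the class card's estimate of 2.46 Å for C7-C9 at the transition state, made without this reaction, came out 0.02 Å too short. For the bond from nitrogen to hydrogen, the class card's estimate of 1.27 Å for N8-H8 at the transition state, made without this reaction, came out 0.06 Å too long.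

B: Give me the optimised lengths side by side.

A: The saddle point shows 1.51 Å for C9-H8 and 2.48 Å for C7-C9 and 1.21 Å for N8-H8 at the transition state.

B: Lengths alone do not tell how far a bond has changed. What measure do you use for that?

A: For progress, the bond orders are of Wiberg's kind, in the IAO basis, at B3LYP-D3(BJ)/def2-SVP.

B: Which of the three bonds has come furthest?

A: By that measure C7-C9 is further along than C9-H8 at the transition state, and at the transition state, N8-H8 is less advanced than C7-C9.

B: And the two bonds to H8, set against one another?

A: N8-H8 and C9-H8 are about equally far along at the transition state.

B: Where on the path does the saddle point sit?

A: In the calculation, the transition state is central.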